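Which bonds have to be made and which broken in `C/[C:1](C1OCCO1)=[S+:3]\[O-:9].FC(F)(F)[CH:5]=[CH2:6]>>C[C@@:1]1(C2OCCO2)[S:3][O:9][CH2:6][C@@H:5]1C(F)(F)F`? Two bonds form, C1-C5 and O9-C6. Nothing on the drawing breaks outright: C1-S3 drops to a single bond, and C5-C6 drops to a single bond as well. Now look at what carries what. C1 bears a methyl group and a ring with two oxygen atoms, and it is doubly bonded to S3. S3 has a positive formal charge and holds O9, which has a negative one. On the other molecule, C5 bears the trifluoromethyl group and C6 is the methylene end. So C1 ends up joined to C5 and O9 to C6, and the new ring runs through C1, S3, O9, C6 and C5, with both formal charges gone.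

As drawn, from left to right, this step is a 1,3-dipolar cycloaddition of a sulfine (a thiocarbonyl oxide) to an alkene.

The saddle point and the minima on both sides were optimised at B3LYP-D3(BJ)/def2-SVP in the gas phase. At the saddle point the reacting atoms form a ring of five atoms, and the shape is endo. Every other level in this case is a single point on those geometries. That leaves you with some open questions. How high is the barrier? What does each of the other levels do to that number? And what becomes of the reaction energy?

Throughout, energies are given in electronic energy at B3LYP-D3(BJ)/def2-SVP in the gas phase, unless something else is named, and a barrier is counted from the separated molecules. Take the shifts before the barriers. What does a change of basis set alone do?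

Set against B3LYP-D3(BJ)/def2-SVP, B3LYP-D3(BJ)/def2-TZVP//B3LYP-D3(BJ)/def2-SVP raises the barrier, counted from the separated molecules, by 11.0 kcal/mol, both in electronic energy in the gas phase.

Now you move to a level that differs in both functional and basis set.

Set against B3LYP-D3(BJ)/def2-SVP, M06-2X/6-311+G(d,p)//B3LYP-D3(BJ)/def2-SVP raises the barrier, counted from the separated molecules, by 5.6 kcal/mol, both in electronic energy in the gas phase.

Then comes another level of that kind.

Set against B3LYP-D3(BJ)/def2-SVP, M06-2X/def2-TZVP//B3LYP-D3(BJ)/def2-SVP raises the barrier, counted from the separated molecules, by 12.2 kcal/mol, both in electronic energy in the gas phase.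

What, then, are the barriers themselves? Keep the same order, beginning from the geometry's own level. The step carries a barrier of 10.8 kcal/mol in electronic energy above the separated molecules at B3LYP-D3(BJ)/def2-SVP in the gas phase. Next in line stands a barrier of 21.8 kcal/mol in electronic energy above the separated molecules at B3LYP-D3(BJ)/def2-TZVP//B3LYP-D3(BJ)/def2-SVP in the gas phase. The third entry is a barrier of 16.3 kcal/mol in electronic energy above the separated molecules at M06-2X/6-311+G(d,p)//B3LYP-D3(BJ)/def2-SVP in the gas phase. The fourth is a barrier of 22.9 kcal/mol in electronic energy above the separated molecules at M06-2X/def2-TZVP//B3LYP-D3(BJ)/def2-SVP in the gas phase.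

And the two ends of the path, the separate reactants set against the product? Again you begin with the geometry's own level, which has a reaction energy in electronic energy between the separate, relaxed molecules of the two sides at B3LYP-D3(BJ)/def2-SVP in the gas phase that comes to -43.4 kcal/mol. Then comes a reaction energy in electronic energy between the separate, relaxed molecules of the two sides at B3LYP-D3(BJ)/def2-TZVP//B3LYP-D3(BJ)/def2-SVP in the gas phase that comes to -22.7 kcal/mol. After that you read a reaction energy in electronic energy between the separate, relaxed molecules of the two sides at M06-2X/6-311+G(d,p)//B3LYP-D3(BJ)/def2-SVP in the gas phase that comes to -45.0 kcal/mol. The list closes with a reaction energy in electronic energy between the separate, relaxed molecules of the two sides at M06-2X/def2-TZVP//B3LYP-D3(BJ)/def2-SVP in the gas phase that comes to -34.1 kcal/mol.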